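Student: If I see only the two drawn molecules, how far can I get toward the barrier and the look of the transition state, and how far off would I be?

Tutor: Let us follow somebody who tried just that. On seeing the structures, the forecaster thought of a cycloaddition between a three-atom unit with separated formal charges and a carbon-carbon double bond that bears a methoxy group. Before we go on you need the names: partner A is `[CH2:1]=[N+:9](C)[N-:8]C(C)=O`, which bears C1, N8 and N9, and partner B is `[CH2:6]=[CH:4]OC`, which bears C4 and C6. As drawn, N9 carries the positive formal charge and a methyl group, N8 carries the negative formal charge and the acetyl group, and C1 is a methylene end. In the other molecule C4 bears the methoxy group and C6 is the methylene end. The product is a five-membered ring, `CO[C@@H:4]1[CH2:6][CH2:1][N:9](C)[N:8]1C(C)=O`. Two new bonds make it: C1-C6 forms and N8-C4 forms.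

Now the reasoning. The forecaster argued that the methoxy group would push electron density onto C6 and that C4 would tolerate positive charge. It reasoned that the cationic N9 would draw density away from C1. The forecaster therefore expected the carbon-carbon contact to be the shorter one at the saddle point. For the other contact the forecaster reasoned that the acetyl group would spread out the lone pair on N8 and would blunt its nucleophilicity. It thought the methoxy group would steady a developing positive charge at C4, so that this bond should still be long. On the barrier, the forecaster judged that a dipole with an unsubstituted methylene end should be reactive and that the methoxy-substituted alkene should be a good partner for it. On the position of the saddle point, the forecaster reasoned that two new sigma bonds should release much energy and that one bond would remain largely unmade, so the transition state should lie near the reactant side.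

So much for thinking with the structures alone. Geometry comes next. The optimised endo saddle point has C1-C6 at 2.13 Å at the transition state. For this carbon-carbon distance, the forecast of 2.15 Å for C1-C6 came out 0.02 Å too long, which counts as a hit. The second contact of the same structure appears as N8-C4 at 2.46 Å. The forecast of 2.55 Å for N8-C4 came out 0.09 Å too long, which counts as a hit.

A length tells you where the atoms are; how much bonding there is needs another quantity. A word on definitions: bond orders are Wiberg bond orders in the IAO basis, at B3LYP-D3(BJ)/def2-SVP. In those terms C1-C6 has covered 40% of the way to its product bond order at the transition state, and N8-C4 has covered 20% of the way to its product bond order. The vibration that carries the system across the saddle point is a single imaginary frequency of 316i cm-1. On where the saddle point lies along the path, the blind forecast that the transition state would be early holds: the transition state is early.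

The energy remains, and it needs a convention: unless something else is named, an energy here is an electronic energy with zero-point energy at ωB97M-V/def2-TZVP on geometries from B3LYP-D3(BJ)/def2-SVP in the gas phase, and a barrier is counted from the separated molecules. The far end of the path is marked by a -47.2 kcal/mol reaction energy in electronic energy with zero-point energy between the separate, relaxed molecules of the two sides at ωB97M-V/def2-TZVP//B3LYP-D3(BJ)/def2-SVP in the gas phase. For the climb, the calculation finds a barrier in electronic energy with zero-point energy above the separated molecules at ωB97M-V/def2-TZVP//B3LYP-D3(BJ)/def2-SVP in the gas phase that comes to 12.0 kcal/mol. Set against that number, the blind forecast of 15.0 kcal/mol for the barrier in electronic energy with zero-point energy above the separated molecules at ωB97M-V/def2-TZVP//B3LYP-D3(BJ)/def2-SVP in the gas phase came out 3.0 kcal/mol too high.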